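`COC(=O)c1cc[c:9]([O:5]/[CH:1]=[N:4]/C)nc1`

C9-N4 has to form and C9-O5 has to break, and the reaction as drawn is `COC(=O)c1cc[c:9]([O:5]/[CH:1]=[N:4]/C)nc1>>COC(=O)c1cc[c:9]([N:4](C)[CH:1]=[O:5])nc1`. On the left stands `C/[N:4]=[CH:1]/[O:5][c:9]1ccc(C(=O)OC)cn1`, a pyridine whose ring carbon C9 carries O5. O5 is bonded to C1, a carbon with one hydrogen, and C1 is double-bonded to N4, which carries a methyl group. On the right stands `COC(=O)c1cc[c:9]([N:4](C)[CH:1]=[O:5])nc1`, and there C9 carries N4 directly. Read off the scheme, this is a swap of neighbours on one ring carbon: C9 gives up its oxygen and takes the nitrogen of the same side chain. Nothing comes in from outside and nothing leaves, so both sides hold the same atoms. C9-N4 forms and C9-O5 breaks. The side chain has to reorganise as well. C1 starts with a single bond to oxygen and a double bond to nitrogen, and finishes the other way round: O5-C1 rises to a double bond and C1-N4 drops to a single bond. N4 ends with three carbon neighbours: C1, C9 and its methyl group. That makes the product a formamide with the pyridine ring on nitrogen. The methyl ester stands across the ring from C9 and appears unchanged on both sides, as does the ring nitrogen next to C9. The practical question is how high the pass between these two structures stands.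

Each number in a solvent rests on single points at the gas-phase geometries, in electronic energy at B3LYP-D3(BJ)/def2-SVP, and is set against the gas phase; the barrier is counted from the minimum at the reactant end of the path; up to 0.5 kcal/mol counts as about the same. For this step the calculation finds a barrier of 36.2 kcal/mol in the gas phase. With the conductor-like model, acetonitrile lowers the barrier by 2.8 kcal/mol; toluene lowers it by 1.5 kcal/mol. With SMD, acetonitrile lowers the barrier by 3.1 kcal/mol; toluene lowers it by 2.0 kcal/mol. The conductor-like model and SMD lie within 0.5 kcal/mol of each other in the barrier, for each solvent. By charge is meant the IAO charge. The labelled atoms are C1, the carbon with one hydrogen in the side chain, N4, the nitrogen with the methyl group, O5, the oxygen of the side chain, and C9, the ring carbon next to the ring nitrogen; C9-N4 forms, C9-O5 breaks, O5-C1 rises to a double bond and C1-N4 drops to a single bond. Signs aside, the labelled atoms bear about as much charge at the transition state as at the reactant end of the path. Of every 100 steps computed alike whose labelled atoms bear about as much charge, signs aside, at the transition state, acetonitrile in the conductor-like model lowers the barrier in 46, leaves it about the same in 36 and raises it in 18: this step is one of the 46 with the lower barrier; in SMD acetonitrile lowers this step's barrier.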